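The groups on and next to the reacting atoms can be read off the reaction as drawn: `O=c1o[cH:8][cH:6][cH:4][cH:9]1.C[C:5](C)=[CH:3]C#N>>C[C:5]1(C)[C@H:9]2C(=O)O[C@H:8]([CH:6]=[CH:4]2)[C@@H:3]1C#N`. As drawn, from left to right, this step is a Diels-Alder reaction of a 2-pyrone with an alkene.

The pyrone is a six-membered ring of five carbons and one oxygen, and it contains a ring ester group. The ring oxygen is bonded to C8 and to the unlabelled carbonyl carbon, and that carbonyl carbon is bonded to C9. C8 therefore bears the ring oxygen, while C9 stands next to the carbonyl group. Between them lie C6 and C4, and each of the four labelled ring carbons carries one hydrogen. In the drawn form of the ring, C9-C4 and C6-C8 are double bonds and C4-C6 is a single bond. The alkene has a double bond between C5 and C3. C5 carries two methyl groups and no hydrogen, whereas C3 carries one hydrogen and the cyano group.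

Two bonds form in this step, and none breaks as drawn. C9-C5 forms between the carbon next to the carbonyl group and the carbon with the two methyl groups. C8-C3 forms between the carbon on the ring oxygen and the carbon with the cyano group. C5-C3 drops to a single bond, as do C9-C4 and C6-C8, and C4-C6 rises to a double bond. The product contains a new six-membered carbocycle of C9, C5, C3, C8, C6 and C4, and the ester group now bridges C9 and C8. Its only carbon-carbon double bond lies between C4 and C6.

The geometries come from B3LYP-D3(BJ)/def2-SVP; the barriers, electronic energies in the gas phase, count from the separated molecules. From B3LYP-D3(BJ)/def2-SVP to ωB97M-V/def2-TZVP this step's barrier goes from 18.7 kcal/mol to 22.5 kcal/mol: by +3.8 kcal/mol. Of its class 31 steps are computed alike: for them that move has a median of +4.8 kcal/mol, and eight of ten lie between +3.9 kcal/mol and +6.6 kcal/mol: this step lies under the lower end of that span. In eight of ten or more of these steps the class's median, added to the barrier at B3LYP-D3(BJ)/def2-SVP, gave the barrier at ωB97M-V/def2-TZVP to within 1.8 kcal/mol: on a next step of the class computed alike allow for that much. For this step the sum is 23.5 kcal/mol and the barrier at ωB97M-V/def2-TZVP 22.5 kcal/mol: 1.0 kcal/mol apart, within the allowance.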